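`COC(=O)C[N+:8](=[CH2:6])[O-:2].N#C[C:3](C#N)=[CH2:1]>>COC(=O)C[N:8]1[CH2:6][C:3](C#N)(C#N)[CH2:1][O:2]1`

`CC[N+:8](=[CH2:6])[O-:2].N#C[C:3](C#N)=[CH2:1]>>CC[N:8]1[CH2:6][C:3](C#N)(C#N)[CH2:1][O:2]1`

One class holds both reactions shown: taken from left to right as drawn, either one is a 1,3-dipolar cycloaddition of a nitrone to an alkene.

The alkene is the same in both reactions: C3 carries the two cyano groups and is double-bonded to the methylene end C1. The left-hand side of each reaction pairs this alkene with a nitrone, in which N8 bears a formal positive charge, is double-bonded to the methylene carbon C6 and is singly bonded to O2, which bears a formal negative charge. The right-hand side of each reaction is one molecule, a five-membered ring of N8, C6, C3, C1 and O2, uncharged as drawn. Two bonds form in each member: C6-C3 and O2-C1. C6-N8 drops to a single bond, and C3-C1 drops to a single bond. The one group that is changed stands on N8: a (methoxycarbonyl)methyl group in the (methoxycarbonyl)methyl member, an ethyl group in the ethyl member. On the left-hand side it is the third substituent of the nitrone nitrogen N8; on the right-hand side it is the one substituent of N8 outside the ring. On each side its methylene carbon is bonded directly to N8, an atom whose bonds change.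

What is compared throughout is the reaction energy at B3LYP-D3(BJ)/def2-SVP in the gas phase; lower means more negative or less positive, and a lower member is named only where the two differ by more than 1.0 kcal/mol; structures are not part of the comparison: reactants and products are those of B3LYP-D3(BJ)/def2-SVP, and so are the harmonic frequencies; both reaction energies are defined alike: the difference between the separate, relaxed molecules of the two sides, with the left-hand side subtracted; a molecule's zero-point-corrected energy takes in, beside the electronic energy, the energy that its harmonic vibrations keep at absolute zero.

For the reaction energy in electronic energy the calculation returns -28.6 kcal/mol for the (methoxycarbonyl)methyl member and -26.1 kcal/mol for the ethyl member; the two differ by 2.5 kcal/mol, with the (methoxycarbonyl)methyl member the lower.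

In the zero-point-corrected energy the reaction energy of the (methoxycarbonyl)methyl member is -24.8 kcal/mol and that of the ethyl member -22.3 kcal/mol: a difference of 2.5 kcal/mol, and the (methoxycarbonyl)methyl member lies lower.

The difference, the ethyl member's reaction energy less the (methoxycarbonyl)methyl member's, is what a formal exchange would cost or give: the ethyl member's reaction forwards together with the (methoxycarbonyl)methyl member's backwards.

The shifts from electronic energy to the zero-point-corrected energy are +3.8 kcal/mol (the (methoxycarbonyl)methyl member) and +3.8 kcal/mol (the ethyl member); the difference is +2.5 kcal/mol both times: unchanged to the tenth.

In this class, where 286 pairs of 353 reactions are counted, by size, reaction energies shift by 4.3 kcal/mol in the median and differences change by 0.2 kcal/mol; eight in ten differences change by no more than 0.5 kcal/mol; a lower member can be named in electronic energy in 195 pairs: in the zero-point-corrected energy the same member is lower in 190, the other in none, and the call is too close in 5; this pair was itself counted.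

For one more pair from the class, carry the difference in electronic energy over unchanged; eight times out of ten the difference in the zero-point-corrected energy lies within 0.5 kcal/mol of that; of the 195 ranked pairs the ranking survives in 190; one reaction energy alone shifts by 4.3 kcal/mol in the median, at least double the 0.2 kcal/mol of a difference; whether the harmonic treatment is right in itself, these counts do not say.

In this pair the difference is the same to the tenth at both settings, within the rule's 0.5 kcal/mol; the ranking is the same both times: the (methoxycarbonyl)methyl member lies lower in electronic energy and in the zero-point-corrected energy.

How often such an estimate holds was counted on some computed cases of the class; for further cases it may hold less often.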